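What the forecaster could see was the pair of drawn structures, the bonds that change, and the level and medium of the question; what lay out of sight was every number of the calculation. The case is `C[C:4](=[O:9])[CH:2]=[C:5]=[O:8].CS[C:6]#[C:3]C>>CS[c:6]1[c:5](=[O:8])[cH:2][c:4](C)[o:9][c:3]1C`. In the terms used below, partner A is `C[C:4](=[O:9])[CH:2]=[C:5]=[O:8]`, which bears C2, C4, C5, O8 and O9, and partner B is `C[C:3]#[C:6]SC`, which bears C3 and C6. As drawn, two bonds form, O9-C3 and C5-C6, and they join the two molecules into the six-membered ring of `CSc1c(C)oc(C)cc1=O`.

From these structures the forecaster reasoned that C5 would be the most electrophilic site of the system. It reasoned that the methylthio group on C6 would feed electron density into the alkyne, so that the contact of C5 with C6 should be the leading one. The ring-closing contact of O9 with C3 was expected to trail as a stretched approach, and its length at the saddle point was guessed accordingly long. For the barrier, the forecaster argued that the sulfur substituent should ease the addition. It also thought that an alkyne would be a stiff two-atom component and that the oxadiene would have to adopt its s-cis arrangement, so that a clear barrier should remain. The forecaster judged that one bond would be substantially formed and the other not. It concluded, with the reaction expected to be strongly downhill, that the transition state should be central.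

The geometry of the saddle point comes first. The optimised structure is characterised by a single imaginary frequency of 343i cm-1, and in it the carbon-carbon contact appears as C5-C6 at 2.07 Å at the transition state. The forecast of 2.10 Å for C5-C6 was 0.03 Å too long, which counts as a hit. For reference, the same pair of atoms ends as C5-C6 at 1.48 Å at the product end of the path. The oxygen-carbon contact is found as O9-C3 at 2.22 Å at the transition state. On this second distance, the forecast of 2.60 Å for O9-C3 was 0.38 Å too long. The ring oxygen finally stands as O9-C3 at 1.36 Å at the product end of the path.

The motion along the reaction coordinate can be divided between the two contacts: of the stretching of the two forming bonds in the imaginary mode, C5-C6 makes up 74%, and of the stretching of the two forming bonds in the imaginary mode, O9-C3 makes up 26%.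

The energies need a convention: unless something else is named, an energy here is an electronic energy at ωB97X-D/def2-TZVP on geometries from B3LYP-D3(BJ)/def2-SVP in the gas phase, and a barrier is counted from the complex of the two partners. A decomposition is available from the separated molecules, where the 18.6 kcal/mol of electronic energy to distort partner A, the 13.4 kcal/mol of electronic energy to distort partner B and the electronic interaction energy of -18.9 kcal/mol between them add up to the barrier of 13.1 kcal/mol in electronic energy above the separated molecules at B3LYP-D3(BJ)/def2-SVP in the gas phase. Between the two fragments, the electronic distortion energy of partner A at B3LYP-D3(BJ)/def2-SVP in the gas phase, 18.6 kcal/mol, is larger than that of partner B, 13.4 kcal/mol. The overall change is a reaction energy in electronic energy between the minima at the two ends of the path at ωB97X-D/def2-TZVP//B3LYP-D3(BJ)/def2-SVP in the gas phase that comes to -51.1 kcal/mol. Counted from the complex, the calculation arrives at a barrier in electronic energy above the complex of the two partners at ωB97X-D/def2-TZVP//B3LYP-D3(BJ)/def2-SVP in the gas phase that comes to 27.9 kcal/mol. Regarding that height, the blind forecast of 18.0 kcal/mol for the barrier in electronic energy above the complex of the two partners at ωB97X-D/def2-TZVP//B3LYP-D3(BJ)/def2-SVP in the gas phase was 9.9 kcal/mol too low.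

There remains the question of where on the path the saddle point lies, which requires an electronic measure; by bond order is meant the Wiberg bond order in the IAO basis, by charge the IAO charge, at B3LYP-D3(BJ)/def2-SVP. By this measure C5-C6 has covered 33% of the way to its product bond order at the transition state, while O9-C3 has covered 16% of the way to its product bond order. The calculation also shows that on average the two forming bonds stand at 25% of their change in bond order. The accompanying index is a synchronicity of 0.67 at the transition state. As to the position of the saddle point, the blind forecast that the transition state would be central does not hold: this is an early transition state.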